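Take the structures as drawn: `O=C1C(C/[CH:5]=[N:2]/c2ccc(F)cc2)=C(C(=O)c2c1cccc2)O.[OH:7][C:9]([C@H]1[N:3](CCC1)/[CH:8]=[CH:4]/C)=O>>Fc1ccc([NH:2][C@@H:5](CC2=C(O)C(=O)c3c(C2=O)cccc3)[C@@H:4](C)/[CH:8]=[N+:3]2/CCC[C@H]2[C:9](=O)[O-:7])cc1`. In the substrate, C5 is the imine carbon. It carries a methylene group that joins it to a ring with two carbonyl groups and a hydroxyl group, and its partner N2 carries a fluorophenyl ring. In the propanal proline enamine, C4 carries a methyl group and C8 is bonded to the ring nitrogen N3. The acid group stands on the ring carbon next to N3, with C9 as its carbon, and its oxygen O7 carries H7.

The change drawn is an addition of a proline enamine to an imine.

Which bonds change between the two sides? C5-C4 and N2-H7 form, and H7-O7 breaks. C5-N2 turns into a single bond, C8-C4 falls to a single bond, and N3-C8 turns into a double bond. The product has a positive charge on N3 and a negative charge on O7.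

How high is the barrier of this step, and which of its numbers is meant? For the answer, barriers count from the isolated molecules, as gas-phase electronic energy, unless noted. Both energies and geometries rest on a neural network potential named OrbMol v2. The calculation gives the saddle point a 3.2 kcal/mol barrier above the separated molecules, in electronic energy. The path was traced from one initial conformer.

What happens to this number when the kind of energy changes? The treatment of low modes after Grimme gives each vibration an entropy between that of a harmonic oscillator and that of a free rotor, closer to the rotor the softer the vibration, while zero-point energy and enthalpy stay harmonic. Free energy (1 atm, 298 K, low modes after Grimme) instead of electronic energy lifts the barrier counted from the isolated molecules by 17.0 kcal/mol. The saddle point then has a 20.2 kcal/mol barrier above the separate molecules, in free energy.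

What happens when the zero moves from the molecules apart to the two partners bound to each other? From the two partners' complex the electronic barrier is 13.8 kcal/mol higher than from the isolated molecules. The computed saddle point has a 17.0 kcal/mol barrier above the complex of both partners, in electronic energy. In free energy it has a 19.4 kcal/mol barrier above the two partners' complex, in free energy.

And what does the step yield overall? It has a -1.0 kcal/mol reaction energy from one end of the path to the other (from the complex, not from the isolated molecules), in electronic energy. The potential was trained to match ωB97M-V with def2-TZVPD. To agree with DFT on steps of this kind, the energy of the saddle point was lowered by three tenths of a kcal/mol.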